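Start with what is drawn. In `N[CH2:7][CH2:4]N` the two reacting carbons, C7 and C4, are neighbours, and each carries an amino group and the hydrogen that will leave: H7 on C7, H4 on C4. The partner `[CH2:3]=[CH2:8]` is plain ethylene, with nothing but hydrogens on C3 and C8. The products are `CC` and `N/C=C\N`, so this is a transfer of two hydrogens from one molecule to the other.

The bookkeeping is short. H7-C7 breaks and C8-H7 forms. H4-C4 breaks and C3-H4 forms. C7-C4 rises to a double bond, with the two amino groups on the same side as drawn, and C8-C3 drops to a single bond. At the saddle point the reacting atoms C7, H7, C8, C3, H4 and C4 form a ring of six atoms. The saddle point and the minima on both sides were optimised at B3LYP-D3(BJ)/def2-SVP; every other level is a single point on those structures.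

Two questions are open for anyone who wants to quote a number for this step. How high is the barrier? And how does the number differ when another level is used on the same structures?

A word on conventions: energies are given in electronic energy at B3LYP-D3(BJ)/def2-SVP in the gas phase, unless something else is named, and a barrier is counted from the separated molecules.

For the barrier, with the saddle point and the minima on both sides kept as optimised at B3LYP-D3(BJ)/def2-SVP, the barrier in electronic energy above the separated molecules in the gas phase comes to 35.9 kcal/mol at B3LYP-D3(BJ)/def2-SVP, 40.6 kcal/mol at B3LYP/def2-SVP and 46.4 kcal/mol at M06-2X/def2-TZVP.

The reaction energy gets its own look. At the geometry's own level the calculation finds a reaction energy in electronic energy between the separate, relaxed molecules of the two sides at B3LYP-D3(BJ)/def2-SVP in the gas phase that comes to -14.8 kcal/mol. Next comes a reaction energy in electronic energy between the separate, relaxed molecules of the two sides at B3LYP/def2-SVP//B3LYP-D3(BJ)/def2-SVP in the gas phase that comes to -15.1 kcal/mol. The third level has a reaction energy in electronic energy between the separate, relaxed molecules of the two sides at M06-2X/def2-TZVP//B3LYP-D3(BJ)/def2-SVP in the gas phase that comes to -12.0 kcal/mol.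

Now the shifts in the barrier against the geometry's own level, in the same order. For this saddle point, going from B3LYP-D3(BJ)/def2-SVP to B3LYP/def2-SVP//B3LYP-D3(BJ)/def2-SVP, in electronic energy in the gas phase, raises the barrier, counted from the separated molecules, by 4.6 kcal/mol. Likewise, going from B3LYP-D3(BJ)/def2-SVP to M06-2X/def2-TZVP//B3LYP-D3(BJ)/def2-SVP, in electronic energy in the gas phase, raises the barrier, counted from the separated molecules, by 10.5 kcal/mol.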